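Made and broken in `CC[CH2:8][N:4]1C[CH2:5]1>>CC[CH-:8][N+:4]1=[CH:5]C1.[H][H]`: H8-H5 is made, C8-H8 and C5-H5 are broken. In this step a hydrogen-hydrogen bond forms, two carbon-hydrogen bonds break and a carbon-nitrogen single bond becomes a double bond; the steps of its class, steps that start from one molecule, taken from two public data sets and computed anew, all share this pattern of bonds between the same elements. The class takes in which changing bonds share an atom and leaves out all else in a structure; in size the members go up to 7 non-hydrogen atoms.

The reactant `CC[CH2:8][N:4]1C[CH2:5]1` is an aziridine: a three-membered ring of N4, C5 and one unlabelled methylene carbon, with a propyl chain on N4. It is a neutral tertiary amine. C8 is the methylene end of that chain and is bonded to N4; beside H8 it bears a second hydrogen and an ethyl group. C5 is a ring methylene, bonded to N4 and to the unlabelled ring carbon, and beside H5 it bears a second hydrogen. The two hydrogens that pair up start on different carbons, and those two carbons are linked only through N4. They leave as one molecule, `[H][H]`. The other product, `CC[CH-:8][N+:4]1=[CH:5]C1`, is a single species with two formal charges. In it N4 is positive and bears a double bond to C5 inside the ring, C5 bears one hydrogen, and C8 is negative, with one hydrogen and the ethyl group.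

Geometries from B3LYP-D3(BJ)/def2-SVP; on them electronic energies in the gas phase, barriers from the minimum at the reactant end of the path. +0.3 kcal/mol: by so much this step's barrier moves from M06-2X/def2-TZVP, 87.9 kcal/mol, to ωB97M-V/def2-TZVP, 88.2 kcal/mol. That move has a median of +0.1 kcal/mol in its class (49 steps computed alike) and runs from -0.5 kcal/mol to +0.5 kcal/mol in eight of ten: this step lies inside that span. The class's median move is small, +0.1 kcal/mol, so it is the allowance that counts; the barrier at ωB97M-V/def2-TZVP of a next step computed alike is estimated by its barrier at M06-2X/def2-TZVP with the class's median added, give or take 0.6 kcal/mol: in the class itself that held for eight of ten or more of the steps. This step's own barriers, 87.9 kcal/mol at M06-2X/def2-TZVP and 88.2 kcal/mol at ωB97M-V/def2-TZVP, differ by 0.3 kcal/mol; the class's median added gives a sum of 88.0 kcal/mol, 0.2 kcal/mol away: within the allowance. This step belongs to the 49 steps counted.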